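What happens, bond by bond, in this step: `C[C:4]1=[CH:10][CH2:5][CH2:7][CH:12]=[C:1]1c1ccco1.Cl[C:2]#[CH:11]>>C[c:4]1[cH:10][cH:5][cH:7][cH:12][c:1]1-c1ccco1.Cl[CH:2]=[CH2:11]`?

Begin with the bonds that have to be made and broken. H5-C5 and C7-H7 break, while H5-C11 and H7-C2 form. The step drawn here, read from left to right, is a transfer of two hydrogens from a cyclohexadiene to an alkyne, drawn as one step. Partner A is `C[C:4]1=[CH:10][CH2:5][CH2:7][CH:12]=[C:1]1c1ccco1`, which bears C1, H7, C4, C5, C7, H5, C10 and C12, and partner B is `[CH:11]#[C:2]Cl`, which bears C2 and C11.

Now read the drawing slowly. The ring of partner A has six atoms. C5 and C7 are bonded to each other, and each carries the hydrogen that has to leave, H5 on C5 and H7 on C7. C4-C10 and C12-C1 are the two bonds drawn double in that ring. The methyl group stands on C4 and the furan ring on C1, so C4 lies two bonds from C5, and C1 lies two bonds from C7. In partner B, chlorine stands on C2, and C11 carries one hydrogen. H5 ends up on C11 and the former H7 on C2, so the two hydrogens leave neighbouring carbons and arrive on neighbouring carbons. C11-C2 drops to a double bond, and C5-C7 gains double-bond character.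

That leaves several open questions. Does the path pass through an intermediate? Where do the two hydrogens stand at the saddle point? Which partner gives up charge, and how high is the climb?

On the first question, the path has a single stage. The hydrogens in flight are caught with H5-C11 at 1.58 Å and H7-C2 at 1.51 Å and H5-C5 at 1.23 Å and C7-H7 at 1.24 Å at the transition state. For scale, the path starts from H5-C5 measuring 1.10 Å at the reactant end of the path and C7-H7 measuring 1.11 Å, and it finishes with H5-C11 measuring 1.09 Å at the product end of the path and H7-C2 measuring 1.09 Å. How do the members of each pair move? Along the path C7-H7 and H5-C5 change together, and along the path H7-C2 and H5-C11 change together.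

Charges are IAO charges and bond orders are Wiberg bond orders in the IAO basis, at B3LYP-D3(BJ)/def2-SVP. How far has each bond come by the saddle point? On average the four forming and breaking bonds stand at 31% of their change in bond order at the transition state, and the saddle point is early.

Next, which way does charge run between the two molecules? Partner A has given up 0.15 e of charge at the transition state, and partner B has taken up 0.15 e of charge at the transition state.

Now for the height of the step. What follows is free energy (low modes after Grimme, 1 atm) at ωB97M-V/def2-TZVP on geometries from B3LYP-D3(BJ)/def2-SVP in the gas phase, with each barrier counted from the complex of the two partners, wherever nothing else is named. For this step the calculation finds a barrier of 34.4 kcal/mol at ωB97M-V/def2-TZVP//B3LYP-D3(BJ)/def2-SVP in the gas phase, in free energy (low modes after Grimme, 1 atm), above the complex of the two partners.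

What does it cost to bend each partner into shape? The 21.0 kcal/mol of electronic energy to distort partner A, the 15.3 kcal/mol of electronic energy to distort partner B and the electronic interaction energy of -13.8 kcal/mol between them add up to the barrier of 22.5 kcal/mol in electronic energy above the separated molecules at B3LYP-D3(BJ)/def2-SVP in the gas phase.

Where does the step end? Past the saddle point lies the product pair, with a -56.9 kcal/mol reaction energy at ωB97M-V/def2-TZVP//B3LYP-D3(BJ)/def2-SVP in the gas phase, in free energy (low modes after Grimme, 1 atm), between the minima at the two ends of the path.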